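Where between reactant and product does the saddle point of this step lie? The step as drawn is `CC(C)(C)[S@@H+:5][Si-:2](C)C>>CC(C)(C)[S:5][SiH:2](C)C`. As drawn, from left to right, this step is a shift of a hydrogen from sulfur to silicon in the Lewis adduct of a silylene with a single thiol molecule, the second half of the insertion into the S-H bond, computed in the gas phase.

Read from the left, the structure has a tert-butyl group on S5. S5 also carries H5 and is bonded to Si2, which bears two methyl groups. The drawing puts a formal positive charge on S5 and a formal negative charge on Si2. Read from the right, both formal charges are gone and the former H5 stands on Si2. Silicon holds three bonds on the left and four on the right, while sulfur holds three on the left and two on the right. Two changes are drawn: Si2-H5 forms and S5-H5 breaks. The two reacting bonds share H5, so a single atom links both changes. Si2-S5 is present at both ends of the drawing, and the tert-butyl and methyl groups stay on their atoms.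

The drawing leaves several matters open. How long are the two reacting bonds at the saddle point? Has one of them come further than the other? Where does the charge go as H5 moves between the two atoms? And what does the shift cost?

H5 starts out on sulfur, with S5-H5 at 1.35 Å at the reactant end of the path, and it ends on silicon, with Si2-H5 at 1.49 Å at the product end of the path. Between those two ends lies the optimised structure with Si2-H5 at 1.69 Å and S5-H5 at 1.61 Å at the transition state.

Lengths of two different bonds are hard to set against each other, and bond orders offer a common scale. By bond order is meant the Wiberg bond order in the IAO basis, by charge the IAO charge, at B3LYP-D3(BJ)/def2-SVP. On that scale the calculation has Si2-H5 with a bond order of 0.51 at the transition state and S5-H5 with a bond order of 0.45. Counted as progress, Si2-H5 has made 57% of its change in bond order, and S5-H5 has made 55% of its change in bond order. On the question of which bond has come further, at the transition state, Si2-H5 and S5-H5 are about equally far along. For the position of the structure as a whole, on average the two forming and breaking bonds stand at 56% of their change in bond order at the transition state, and this is a central transition state.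

Now the charge on the three atoms involved. The calculation places a charge of 0.27 e on Si2 at the reactant end of the path, a charge of 0.14 e on S5 and a charge of 0.09 e on H5. Next come a charge of 0.50 e on Si2 at the transition state, a charge of -0.12 e on S5 and a charge of 0.06 e on H5.

That leaves the energy of the step, how high its barrier stands and where it ends. The setting, unless another is named: free energy (low modes after Grimme, 1 atm), ωB97M-V/def2-TZVP//B3LYP-D3(BJ)/def2-SVP, the gas phase, with a barrier measured from the minimum at the reactant end of the path. The climb comes out as a 14.1 kcal/mol barrier at ωB97M-V/def2-TZVP//B3LYP-D3(BJ)/def2-SVP in the gas phase, in free energy (low modes after Grimme, 1 atm), above the minimum at the reactant end of the path. The step closes with a -51.5 kcal/mol reaction energy at ωB97M-V/def2-TZVP//B3LYP-D3(BJ)/def2-SVP in the gas phase, in free energy (low modes after Grimme, 1 atm), between the minima at the two ends of the path.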